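As drawn in `[CH3:9][OH:1].CC(C)C[N:3]=[CH2:8]>>[CH2:9]=[O:1].CC(C)C[NH:3][CH3:8]`, the reacting atoms on the left-hand side sit in two separate molecules, and the groups on them can be read directly from the structures. As drawn, from left to right, this step is an uncatalysed transfer of two hydrogens from an alcohol to an imine. The alcohol, `[CH3:9][OH:1]`, is methanol. Its carbon C9 bears three hydrogens, one of them named H9, and carries no carbon group; its oxygen O1 bears H1 and is otherwise joined to C9 alone. The imine, `CC(C)C[N:3]=[CH2:8]`, has a methylene end: C8 bears two hydrogens and no other group, and it is joined by a double bond to N3. N3 bears no hydrogen. Its one substituent is an isobutyl group, attached through a methylene carbon, with the branching carbon next along the chain. Neither molecule holds a ring or a formal charge.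

Four bonds to hydrogen change in this step. H9 leaves C9 and ends on C8: H9-C9 breaks and H9-C8 forms. H1 leaves O1 and ends on N3: O1-H1 breaks and H1-N3 forms. The two hydrogens thus come from two atoms bonded to each other, C9 and O1, and arrive on two atoms bonded to each other, C8 and N3. C9-O1 rises to a double bond, and C8-N3 drops to a single bond. On the right stand formaldehyde, `[CH2:9]=[O:1]`, with two hydrogens left on C9, and the amine `[CH3:8][NH:3]CC(C)C`, in which C8 is a methyl carbon with the former H9 as its third hydrogen and N3 bears the former H1 beside its methyl and isobutyl groups.

Electronic energies in the gas phase, barriers from the separated molecules; both levels on geometries from B3LYP-D3(BJ)/def2-SVP. From B3LYP/def2-SVP to B3LYP-D3(BJ)/def2-SVP this step's barrier goes from 22.8 kcal/mol to 18.2 kcal/mol: by -4.6 kcal/mol. In its class, 92 steps computed alike, the same change comes to -6.3 kcal/mol in the median and to between -7.8 kcal/mol and -5.1 kcal/mol in eight of ten: this step lies over the upper end of that span. For a next step of this class computed alike: add the class's median to the barrier at B3LYP/def2-SVP and allow for 1.5 kcal/mol: in eight of ten or more of these steps the sum lay that near the barrier at B3LYP-D3(BJ)/def2-SVP. This step's own sum, 16.5 kcal/mol, misses its barrier at B3LYP-D3(BJ)/def2-SVP by 1.7 kcal/mol: more than the allowance; taken as it is, the barrier at B3LYP/def2-SVP misses that at B3LYP-D3(BJ)/def2-SVP by 4.6 kcal/mol; this step is one of the 92 steps counted. This step's barrier is better taken from ωB97M-V/def2-TZVP, which on the same geometries gives 29.4 kcal/mol.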